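I read the groups on the reacting atoms from the drawing: `N#Cc1cccc([C:4]#[N+:2][O-:7])c1.[CH:3]#[CH:8]>>N#Cc1cccc(-[c:4]2[n:2][o:7][cH:8][cH:3]2)c1`. C4 carries a benzene ring, and that ring bears a cyano group meta to C4. N2 stands next to C4 and holds the formal plus. O7 stands next to N2 and holds the formal minus. C3 and C8 are the two ends of acetylene, each with one hydrogen and no other group. C4-C3 forms. O7-C8 forms. The product ring holds five atoms: C4, N2, O7, C8 and C3.

The step drawn here, read from left to right, is a 1,3-dipolar cycloaddition of a nitrile oxide to an alkyne.

How high should the climb be? The forecaster reasoned that unactivated acetylene gave only a moderate orbital match. It reasoned that the nitrile oxide was still a reactive dipole. It thought that the meta cyano group would lower the dipole's frontier orbitals slightly. The alkyne would have to distort from linearity, and that should cost energy. The forecaster concluded that the barrier would be typical of nitrile oxides adding to simple alkynes.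

And the energy of the whole step? The forecaster reasoned that two pi bonds were traded for two new sigma bonds. It thought that losing the high-energy dipole would release energy. It expected a further gain from the isoxazole ring and its conjugation with the aryl ring.

Now I need numbers. The level is ωB97M-V/def2-TZVP//B3LYP-D3(BJ)/def2-SVP in the gas phase, the energies are given in electronic energy and a barrier is counted from the separated molecules, unless something else is named. The calculation gives a barrier of 14.1 kcal/mol in electronic energy above the separated molecules at ωB97M-V/def2-TZVP//B3LYP-D3(BJ)/def2-SVP in the gas phase. On the height of the climb, the blind forecast of 14.0 kcal/mol for the barrier in electronic energy above the separated molecules at ωB97M-V/def2-TZVP//B3LYP-D3(BJ)/def2-SVP in the gas phase proved 0.1 kcal/mol too low, which counts as a hit.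

I keep the structures and change the level. On the geometries optimised at B3LYP-D3(BJ)/def2-SVP, the saddle point's and those of the minima on both sides, the barrier in electronic energy above the separated molecules in the gas phase comes to 10.0 kcal/mol at B3LYP-D3(BJ)/def2-SVP, 12.0 kcal/mol at B3LYP-D3(BJ)/def2-TZVP, 16.9 kcal/mol at M06-2X/def2-TZVP, 15.0 kcal/mol at ωB97X-D/6-311+G(d,p) and 14.1 kcal/mol at ωB97M-V/def2-TZVP.

Now each against the level of the geometry. I start with the one that keeps the functional. Set against B3LYP-D3(BJ)/def2-SVP, B3LYP-D3(BJ)/def2-TZVP//B3LYP-D3(BJ)/def2-SVP raises the barrier, counted from the separated molecules, by 2.0 kcal/mol; both barriers are in electronic energy in the gas phase.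

Then I change the functional. Set against B3LYP-D3(BJ)/def2-SVP, M06-2X/def2-TZVP//B3LYP-D3(BJ)/def2-SVP raises the barrier, counted from the separated molecules, by 6.9 kcal/mol; both barriers are in electronic energy in the gas phase.

One more functional. Set against B3LYP-D3(BJ)/def2-SVP, ωB97X-D/6-311+G(d,p)//B3LYP-D3(BJ)/def2-SVP raises the barrier, counted from the separated molecules, by 5.0 kcal/mol; both barriers are in electronic energy in the gas phase.

I swap the medium last, with two continuum models. At B3LYP-D3(BJ)/def2-SVP, in electronic energy, a conductor-like polarizable continuum model of acetonitrile in place of the gas phase raises the barrier, counted from the separated molecules, by 1.9 kcal/mol. I try the second one. At B3LYP-D3(BJ)/def2-SVP, in electronic energy, the SMD (solvation model based on density) continuum model of acetonitrile in place of the gas phase raises the barrier, counted from the separated molecules, by 1.3 kcal/mol.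

Where does the step lead? I start with a -77.9 kcal/mol reaction energy in electronic energy between the minima at the two ends of the path at B3LYP-D3(BJ)/def2-SVP in the gas phase. The step shows a -82.5 kcal/mol reaction energy in electronic energy between the minima at the two ends of the path at ωB97M-V/def2-TZVP//B3LYP-D3(BJ)/def2-SVP in the gas phase. The two sides show a -86.9 kcal/mol reaction energy in electronic energy between the separate, relaxed molecules of the two sides at ωB97M-V/def2-TZVP//B3LYP-D3(BJ)/def2-SVP in the gas phase. The blind forecast of -66.0 kcal/mol for the reaction energy in electronic energy between the separate, relaxed molecules of the two sides at ωB97M-V/def2-TZVP//B3LYP-D3(BJ)/def2-SVP in the gas phase proved 20.9 kcal/mol too high.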